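Notes to self on what "the barrier" means for this cycloaddition. Start from the drawings. The dipole `[CH:3]#[N+:7][NH-:9]` has only hydrogens on its ends, C3 and N9, with N7 between them. The alkene `C/[CH:6]=[CH:5]/CO` is trans, with a methyl group on C6 and a hydroxymethyl group on C5. In the product `C[C@H:6]1[CH:3]=[N:7][NH:9][C@@H:5]1CO` the new bonds are C3-C6 and N9-C5, and the reacting atoms make a ring of five atoms at the transition state.

From the structures alone, the forecaster reasoned that an unsubstituted dipole of this class should have an easy intrinsic climb. It thought that neither alkene substituent would activate the double bond. The forecaster expected the two substituents to push the barrier somewhat above that of a bare alkene. For the reaction energy, the forecaster argued that trading two pi bonds for two sigma bonds should release a lot of energy, and it expected the neighbouring ring substituents to temper that slightly.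

Convention for everything below: energies are given in electronic energy at ωB97M-V/def2-TZVP//B3LYP-D3(BJ)/def2-SVP in the gas phase, unless something else is named, and a barrier is counted from the separated molecules. At the saddle point the calculation gives an 8.9 kcal/mol barrier in electronic energy above the separated molecules at ωB97M-V/def2-TZVP//B3LYP-D3(BJ)/def2-SVP in the gas phase. On the climb, the blind forecast of 11.0 kcal/mol for the barrier in electronic energy above the separated molecules at ωB97M-V/def2-TZVP//B3LYP-D3(BJ)/def2-SVP in the gas phase came out 2.1 kcal/mol too high. The product side comes with a reaction energy of -71.1 kcal/mol in electronic energy between the separate, relaxed molecules of the two sides at ωB97M-V/def2-TZVP//B3LYP-D3(BJ)/def2-SVP in the gas phase. The blind forecast of -52.0 kcal/mol for the reaction energy in electronic energy between the separate, relaxed molecules of the two sides at ωB97M-V/def2-TZVP//B3LYP-D3(BJ)/def2-SVP in the gas phase came out 19.1 kcal/mol too high.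

Now the kinds of energy. With vibrations at zero temperature, going from electronic energy to electronic energy with zero-point energy at B3LYP-D3(BJ)/def2-SVP in the gas phase raises the barrier, counted from the separated molecules, by 1.5 kcal/mol. Next, going from electronic energy to enthalpy at B3LYP-D3(BJ)/def2-SVP in the gas phase moves the barrier, counted from the separated molecules, by 0.7 kcal/mol, which counts as about the same. For the free energy, going from electronic energy to free energy (harmonic, 1 atm) at B3LYP-D3(BJ)/def2-SVP in the gas phase raises the barrier, counted from the separated molecules, by 13.2 kcal/mol. Treating the low modes differently, going from electronic energy to free energy (low modes after Grimme, 1 atm) at B3LYP-D3(BJ)/def2-SVP in the gas phase raises the barrier, counted from the separated molecules, by 13.4 kcal/mol. The standard state of a free energy for dissolved species is a fixed concentration of one mole per litre for each species, where the gas convention fixes a pressure. With that state I get a 20.1 kcal/mol barrier in free energy (harmonic, 1 M) above the separated molecules at ωB97M-V/def2-TZVP//B3LYP-D3(BJ)/def2-SVP in the gas phase.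

Then the starting point of the count. The two partners can form a complex, and from there the same saddle point means a 14.8 kcal/mol barrier in electronic energy above the complex of the two partners at ωB97M-V/def2-TZVP//B3LYP-D3(BJ)/def2-SVP in the gas phase. At the geometry level, counted from the complex of the two partners the barrier in electronic energy at B3LYP-D3(BJ)/def2-SVP in the gas phase is 8.9 kcal/mol higher than counted from the separated molecules. One caution: in a basis of this size each partner borrows the other's basis functions once the two are close, which lowers the complex and the transition state by a few kcal/mol against the separated molecules (basis-set superposition).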